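The step as drawn is `FC(F)(F)[C:7](=[CH2:2])[CH-:3][N+:5]#[C:8]c1cccc(Cl)c1>>FC(F)(F)[C:7]1=[CH:3][N:5]=[C:8](c2cccc(Cl)c2)[CH2:2]1`: C8-C2 is the new bond, and no bond is drawn as breaking. In the same step C7-C2 drops to a single bond, C3-C7 rises to a double bond and C8-N5 drops to a double bond. The step drawn here, read from left to right, is a 1,5-electrocyclisation of a C-vinyl nitrile ylide.

The new bond joins the two ends of the chain C2, C7, C3, N5, C8, so a ring closes. The product holds a five-membered ring. C2 is the methylene end of the chain and is bonded to C7, which also bears the trifluoromethyl group. C3 has one hydrogen and is bonded to both C7 and N5. C8, at the other end of the chain, bears the meta-chlorophenyl group. The drawing of the reactant has a formal negative charge on C3 and a formal positive charge on N5, and the drawing of the product has neither.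

Charges are IAO charges and bond orders are Wiberg bond orders in the IAO basis, at B3LYP-D3(BJ)/def2-SVP. Several questions are open at this point. How long is C8-C2 at the saddle point, and how far has it come? How much of the change in C7-C2, C3-C7 and C8-N5 is present there? Does charge shift on the two atoms that close the ring? How high is the climb, and where does the step end?

The optimised saddle point has a C8-C2 distance of 2.45 Å at the transition state, set beside a C8-C2 distance of 1.51 Å at the product end of the path. In bond order the same structure shows a C8-C2 bond order of 0.33 at the transition state, and C8-C2 has made 25% of its change in bond order. The three bonds of the chain named above stand at a C7-C2 bond order of 1.54, a C3-C7 bond order of 1.31 and a C8-N5 bond order of 1.88. The calculation also places a change on C3-N5, drawn single at both ends, with a C3-N5 bond order of 1.40. The saddle point is early, and the path runs in one stage.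

What happens to the charge at the ends of the new bond? The calculation places -0.04 e on C8 at the reactant end of the path and 0.05 e on C8 at the transition state. The other end carries -0.29 e on C2 at the reactant end of the path and -0.32 e on C2 at the transition state.

Now the energies: unless the sentence names something else, read every energy as free energy (harmonic, 1 atm) at ωB97M-V/def2-TZVP on geometries from B3LYP-D3(BJ)/def2-SVP in the gas phase and every barrier as measured from the reactant at its lowest located minimum. Level after level on the same structures (the saddle point and the minima on both sides, from B3LYP-D3(BJ)/def2-SVP), the barrier in free energy (harmonic, 1 atm) above the reactant at its lowest located minimum in the gas phase reads 12.9 kcal/mol at B3LYP-D3(BJ)/def2-SVP, 11.7 kcal/mol at B3LYP-D3(BJ)/6-31G(d), 12.0 kcal/mol at M06-2X/6-311+G(d,p), 12.0 kcal/mol at PBE0-D3(BJ)/def2-SVP and 9.3 kcal/mol at ωB97M-V/def2-TZVP. Does a continuum medium move the barrier? At B3LYP-D3(BJ)/def2-SVP, in electronic energy, the SMD (solvation model based on density) continuum model of acetonitrile in place of the gas phase moves the barrier, counted from the reactant at its lowest located minimum, by 0.1 kcal/mol: the two values count as about the same. The step ends with a reaction energy of -49.8 kcal/mol between the reactant and the product, each at its lowest located minimum, in free energy (harmonic, 1 atm) at ωB97M-V/def2-TZVP//B3LYP-D3(BJ)/def2-SVP in the gas phase.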